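The bonds to watch in `C[C:3]1=[CH:7][CH2:1][S:5](=O)(=O)[CH2:9][CH:8]=[C:6]1C#N>>C/[C:3]([CH:7]=[CH2:1])=[C:6](\C#N)[CH:8]=[CH2:9].O=[S:5]=O` are C1-S5 and C9-S5, and both have to break. Which bonds have to be made? Between atoms that start apart, none: S5 leaves with its two oxygens, and the seven-membered ring opens. What becomes of the carbons, then? Read them along the chain. C1-C7 rises to a double bond, C8-C9 rises to a double bond, and C3-C6, which joins the methyl-bearing carbon to the cyano-bearing carbon, rises to a double bond. C7-C3 drops to a single bond, and C6-C8 drops to a single bond.

The step drawn here, read from left to right, is a cheletropic loss of sulfur dioxide from a 2,7-dihydrothiepine 1,1-dioxide to a hexa-1,3,5-triene whose middle double bond is cis along the chain. In the triene that forms, the chain runs cis through the middle double bond, so the two other groups on that bond, one of them a methyl group, stand cis to each other; whether the bond is labelled E or Z depends only on the priority ranks of its groups.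

Where do the structures come from? The saddle point and the minima on both sides were optimised at B3LYP-D3(BJ)/def2-SVP in the gas phase, and every other level you meet here is a single point on those structures. Two questions are open for you. How far does the barrier of this one saddle point differ from level to level? And how high is it at each level?

The setting, unless another is named: electronic energy, B3LYP-D3(BJ)/def2-SVP, the gas phase; a barrier is measured from the reactant at its lowest located minimum.

Take the shifts one at a time. Two of the three other levels share one basis set, so look at them side by side. In the calculation, set against B3LYP-D3(BJ)/def2-SVP, B3LYP/6-31G(d)//B3LYP-D3(BJ)/def2-SVP moves the barrier, counted from the reactant at its lowest located minimum, by 0.8 kcal/mol, which counts as about the same, both in electronic energy in the gas phase. For its neighbour, set against B3LYP-D3(BJ)/def2-SVP, B3LYP-D3(BJ)/6-31G(d)//B3LYP-D3(BJ)/def2-SVP raises the barrier, counted from the reactant at its lowest located minimum, by 2.3 kcal/mol, both in electronic energy in the gas phase. The third level differs from the geometry's own in functional and in basis set. Here, set against B3LYP-D3(BJ)/def2-SVP, M06-2X/def2-TZVP//B3LYP-D3(BJ)/def2-SVP raises the barrier, counted from the reactant at its lowest located minimum, by 13.5 kcal/mol, both in electronic energy in the gas phase.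

Now the barriers themselves, in the same order of levels. Keeping the structures of the saddle point and of the minima on both sides as B3LYP-D3(BJ)/def2-SVP gave them, the barrier in electronic energy above the reactant at its lowest located minimum in the gas phase is 21.3 kcal/mol at B3LYP-D3(BJ)/def2-SVP, 22.1 kcal/mol at B3LYP/6-31G(d), 23.6 kcal/mol at B3LYP-D3(BJ)/6-31G(d) and 34.8 kcal/mol at M06-2X/def2-TZVP.

And the energy between the two sides of the drawn equation? Take the levels in the same order, beginning with the geometry's own. Here the calculation gives a reaction energy of 10.4 kcal/mol at B3LYP-D3(BJ)/def2-SVP in the gas phase, in electronic energy, between the separate, relaxed molecules of the two sides. Next comes a reaction energy of 5.2 kcal/mol at B3LYP/6-31G(d)//B3LYP-D3(BJ)/def2-SVP in the gas phase, in electronic energy, between the separate, relaxed molecules of the two sides. Then you have a reaction energy of 13.8 kcal/mol at B3LYP-D3(BJ)/6-31G(d)//B3LYP-D3(BJ)/def2-SVP in the gas phase, in electronic energy, between the separate, relaxed molecules of the two sides. The series closes with a reaction energy of 18.0 kcal/mol at M06-2X/def2-TZVP//B3LYP-D3(BJ)/def2-SVP in the gas phase, in electronic energy, between the separate, relaxed molecules of the two sides.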